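What does it take for this ring to come apart, `O=[S@:9]1[O:5][CH2:1][CH:8]=[CH:4][C@H:6]1c1ccncc1>>O=[S:9]=[O:5].c1cc(/[CH:6]=[CH:4]\[CH:8]=[CH2:1])ccn1`, and what does the transition state look like?

The forecaster reasoned that C6-S9 was the weaker and longer of the two bonds that must go. To see what it was looking at, read the reactant slowly around the ring with me. S9 carries one oxygen outside the ring and is joined to O5 and to C6. O5 is joined to the methylene carbon C1, C1 to C8, C8 by a double bond to C4, and C4 to C6, and C6 back to S9: a ring of six atoms. C6 also bears the pyridyl ring. Now read the right-hand side. Two bonds break, C6-S9 and C1-O5. The sulfur leaves with both of its oxygens, the one outside the ring and O5, and O5-S9 rises to a double bond. The other fragment is an open chain running C6, C4, C8, C1, with the pyridyl ring still on C6. In that chain C6-C4 and C8-C1 rise to double bonds, and C4-C8 drops to a single bond.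

As drawn, from left to right, this step is a retro-hetero-Diels-Alder loss of sulfur dioxide from a sultine to a diene.

Back to the forecaster. It expected a developing radical or cationic character at C6 to spread into the pyridyl ring and into the pi system forming along C6-C4. It reasoned that C1-O5 was the stronger bond, on a plain methylene group with no stabilizing substituent. The forecaster expected C6-S9 to be stretched more than C1-O5 at the transition state. The forecaster judged this kind of ring thermally fragile, and it argued that the pyridyl conjugation would lower the cost further. The forecaster pictured a central transition state, with the ring substantially opened and neither bond gone. It guessed a number for the barrier and a length for each of the two bonds.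

Now let us go through the calculation item by item, beginning with the sulfur end of the ring. The optimised reactant has C6-S9 at 1.90 Å at the reactant end of the path. Next comes C6-S9 at 2.56 Å at the transition state. The forecast of 2.45 Å for C6-S9 was 0.11 Å too short, which counts as a hit.

Turn to the oxygen end of the ring. Here the optimised reactant has C1-O5 at 1.43 Å at the reactant end of the path, and the saddle point shows C1-O5 at 1.89 Å at the transition state. The forecast of 2.05 Å for C1-O5 was 0.16 Å too long.

Lengths give one view of a ring that is opening. Bond orders give another, and we need to fix what the term means. Here by bond order is meant the Wiberg bond order in the IAO basis, by charge the IAO charge, at B3LYP-D3(BJ)/def2-SVP. The bond order of C1-O5 at the transition state, 0.45, is larger than that of C6-S9, 0.29. Along the carbon chain we find a C6-C4 bond order of 1.38 at the transition state, a C8-C1 bond order of 1.35 and a C4-C8 bond order of 1.47. The sulfur end of the departing fragment has an O5-S9 bond order of 1.11.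

Now ask how far each breaking bond has travelled. C6-S9 has covered 66% of the way to its product bond order, and C1-O5 has covered 53% of the way to its product bond order. The two breaking bonds have made 59% of their change in bond order on average, and the calculation adds a synchronicity of 0.89 at the transition state. That brings us to the look of the saddle point: the blind forecast that the transition state would be central holds: this is a central transition state.

A word on the charges of the two atoms that leave together with the sulfur dioxide fragment. The path opens with -0.56 e on O5 at the reactant end of the path and arrives at -0.64 e on O5 at the transition state. The sulfur atom carries 1.24 e on S9 at the reactant end of the path and then 1.19 e on S9 at the transition state.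

That leaves your question of what it takes, which is a question of energy. For the energies, the level is ωB97M-V/def2-TZVP//B3LYP-D3(BJ)/def2-SVP in the gas phase and the energies are given in electronic energy, unless something else is named; a barrier is counted from the minimum at the reactant end of the path. The transition state computed for this step is the exo one. The step as a whole carries a reaction energy in electronic energy between the minima at the two ends of the path at ωB97M-V/def2-TZVP//B3LYP-D3(BJ)/def2-SVP in the gas phase that comes to 7.7 kcal/mol. For the climb itself the calculation gives a barrier in electronic energy above the minimum at the reactant end of the path at ωB97M-V/def2-TZVP//B3LYP-D3(BJ)/def2-SVP in the gas phase that comes to 31.6 kcal/mol. The blind forecast of 29.0 kcal/mol for the barrier in electronic energy above the minimum at the reactant end of the path at ωB97M-V/def2-TZVP//B3LYP-D3(BJ)/def2-SVP in the gas phase was 2.6 kcal/mol too low.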